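`N[c:2]1[n:4][c:3](N)[nH][c:6]1N`

Student: If I quote a barrier for this ring closure, how much does the number depend on the level that I name with it?

Tutor: Look at the region in which the bonds change. At the saddle point the reacting atoms C3 and C6 form a ring of three atoms with the bridging nitrogen. The new bond C3-C6 forms within the reactant `N[c:2]1[n:4][c:3](N)[nH][c:6]1N`. In that reactant C3 and C6 both sit next to the ring nitrogen that carries a hydrogen, and each bears an amino group. Once C3 and C6 are joined, the single ring of the reactant has become two fused rings that share this bond. The product is `N[C:2]1=[N:4][C:3]2(N)N[C:6]12N`. In the drawn structures C6-C2 drops to a single bond, C2-N4 rises to a double bond, and C3-N4 drops to a single bond.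

Now the convention: energies are given in electronic energy at B3LYP-D3(BJ)/def2-SVP in the gas phase, unless something else is named, and a barrier is counted from the minimum at the reactant end of the path. The saddle point and the minima on both sides were optimised there, and every other level is a single point on those structures.

How high is the climb, and what does each of the other levels make of it? According to the calculation, keeping the structures of the saddle point and of the minima on both sides as B3LYP-D3(BJ)/def2-SVP gave them, the barrier in electronic energy above the minimum at the reactant end of the path in the gas phase is 80.9 kcal/mol at B3LYP-D3(BJ)/def2-SVP, 81.2 kcal/mol at B3LYP/def2-SVP, 77.4 kcal/mol at M06-2X/def2-TZVP and 76.8 kcal/mol at ωB97M-V/def2-TZVP.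

What about the reaction energy between the two minima? At the geometry's own level the calculation gives a 72.9 kcal/mol reaction energy in electronic energy between the minima at the two ends of the path at B3LYP-D3(BJ)/def2-SVP in the gas phase. For the next level it gives a 72.7 kcal/mol reaction energy in electronic energy between the minima at the two ends of the path at B3LYP/def2-SVP//B3LYP-D3(BJ)/def2-SVP in the gas phase. Next comes a 67.9 kcal/mol reaction energy in electronic energy between the minima at the two ends of the path at M06-2X/def2-TZVP//B3LYP-D3(BJ)/def2-SVP in the gas phase. The fourth level yields a 66.4 kcal/mol reaction energy in electronic energy between the minima at the two ends of the path at ωB97M-V/def2-TZVP//B3LYP-D3(BJ)/def2-SVP in the gas phase.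

Which way does the barrier move against the geometry's own level, and by how much? As for dispersion, at B3LYP-D3(BJ)/def2-SVP, in electronic energy, the D3(BJ) dispersion term moves the barrier, counted from the minimum at the reactant end of the path, by 0.3 kcal/mol, which counts as about the same. Then, set against B3LYP-D3(BJ)/def2-SVP, M06-2X/def2-TZVP//B3LYP-D3(BJ)/def2-SVP lowers the barrier, counted from the minimum at the reactant end of the path, by 3.5 kcal/mol, both in electronic energy in the gas phase. Finally, set against B3LYP-D3(BJ)/def2-SVP, ωB97M-V/def2-TZVP//B3LYP-D3(BJ)/def2-SVP lowers the barrier, counted from the minimum at the reactant end of the path, by 4.1 kcal/mol, both in electronic energy in the gas phase.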